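`O[CH2:5]O.[H]/[N:7]=[CH:3]/[C:4](C)=[CH2:2]`

Let us put the ring of reacting atoms at the saddle point on the board: C5, H5, N7, C3, C4 and C2, six atoms in all. We start from two molecules. In `O[CH2:5]O`, C5 carries two hydroxyl groups and H5. In `[H]/[N:7]=[CH:3]/[C:4](=[CH2:2])C`, C2 is the methylene end of a carbon-carbon double bond, C4 bears a methyl group, and C3 is doubly bonded to N7. Around the ring, the new bond C5-C2 forms, N7-H5 forms and C5-H5 breaks. Meanwhile C3-N7 drops to a single bond, C3-C4 rises to a double bond and C4-C2 drops to a single bond. We arrive at `C/[C:4](=[CH:3]/[NH2:7])[CH2:2][CH:5](O)O`, where C2 links C4 to C5 and N7 carries two hydrogens.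

The saddle point and the minima on both sides are optimised at B3LYP-D3(BJ)/def2-SVP, and every other level here is a single point on those structures. How high does the saddle point stand? And how far apart do the numbers from these levels lie? We need a convention for the count: barriers are counted from the separated molecules; unless something else is named they are given in electronic energy, in the gas phase, at B3LYP-D3(BJ)/def2-SVP. On that footing, the calculation finds a barrier in electronic energy above the separated molecules at B3LYP-D3(BJ)/def2-SVP in the gas phase that comes to 41.4 kcal/mol.

We take the remaining names in the order they suggest, beginning with the one that keeps the basis set. The single point at B3LYP/def2-SVP yields a barrier in electronic energy above the separated molecules at B3LYP/def2-SVP//B3LYP-D3(BJ)/def2-SVP in the gas phase that comes to 47.9 kcal/mol. Set against B3LYP-D3(BJ)/def2-SVP, B3LYP/def2-SVP//B3LYP-D3(BJ)/def2-SVP raises the barrier, counted from the separated molecules, by 6.4 kcal/mol, both in electronic energy in the gas phase.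

Now come the two names that carry another basis set. What does M06-2X/def2-TZVP give on these structures? Here we read a barrier in electronic energy above the separated molecules at M06-2X/def2-TZVP//B3LYP-D3(BJ)/def2-SVP in the gas phase that comes to 50.4 kcal/mol. Set against B3LYP-D3(BJ)/def2-SVP, M06-2X/def2-TZVP//B3LYP-D3(BJ)/def2-SVP raises the barrier, counted from the separated molecules, by 9.0 kcal/mol, both in electronic energy in the gas phase.

That leaves one name on the board. What does ωB97M-V/def2-TZVP yield on these structures? Its single point comes out as a barrier in electronic energy above the separated molecules at ωB97M-V/def2-TZVP//B3LYP-D3(BJ)/def2-SVP in the gas phase that comes to 51.5 kcal/mol. Set against B3LYP-D3(BJ)/def2-SVP, ωB97M-V/def2-TZVP//B3LYP-D3(BJ)/def2-SVP raises the barrier, counted from the separated molecules, by 10.0 kcal/mol, both in electronic energy in the gas phase.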